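`CC(C)O[C:3]1=[CH:2][CH:7]=[CH:1][C@H:5]1[SiH3:8]`

Look at the ring first. In the reactant the saturated ring carbon C5 carries the silyl group and one hydrogen. Its neighbour C3 is a double-bonded ring carbon and carries the isopropoxy group. The two ring double bonds are C3-C2 and C7-C1. Drawn out, the step is `CC(C)O[C:3]1=[CH:2][CH:7]=[CH:1][C@H:5]1[SiH3:8]>>CC(C)O[C@:3]1([SiH3:8])[CH:2]=[CH:7][CH:1]=[CH:5]1`.

Si8-C5 breaks and Si8-C3 forms. C3-C2 and C7-C1 drop to a single bond, while C5-C1 and C2-C7 rise to a double bond. The product therefore has the silyl and isopropoxy groups on the same saturated carbon, C3. As drawn, from left to right, this step is a [1,5]-sigmatropic shift of a silyl group around a cyclopentadiene ring.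

The forecaster reasoned that long and polarisable bonds to carbon would let silicon bridge C3 and C5 with ease. It expected a climb that a silyl group could manage readily. The forecaster argued that the oxygen's conjugation with the diene would be lost once C3 became saturated. It thought that putting both groups on one carbon would give little back. The product should therefore lie above the reactant, with the step uphill as drawn.

Now for the real height of the climb. For everything that comes next, unless something else is named, an energy here is an electronic energy at ωB97M-V/def2-TZVP on geometries from B3LYP-D3(BJ)/def2-SVP in the gas phase, and a barrier is counted from the reactant at its lowest located minimum. The silyl group has to cross a 19.2 kcal/mol barrier in electronic energy above the reactant at its lowest located minimum at ωB97M-V/def2-TZVP//B3LYP-D3(BJ)/def2-SVP in the gas phase. The blind forecast of 15.0 kcal/mol for the barrier in electronic energy above the reactant at its lowest located minimum at ωB97M-V/def2-TZVP//B3LYP-D3(BJ)/def2-SVP in the gas phase was 4.2 kcal/mol too low.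

A synthetic chemist will meet this one saddle point under several names. With zero-point energy in the count, the step shows an 18.7 kcal/mol barrier in electronic energy with zero-point energy above the reactant at its lowest located minimum at ωB97M-V/def2-TZVP//B3LYP-D3(BJ)/def2-SVP in the gas phase. Quoted as enthalpy, it stands at an 18.3 kcal/mol barrier in enthalpy above the reactant at its lowest located minimum at ωB97M-V/def2-TZVP//B3LYP-D3(BJ)/def2-SVP in the gas phase. The free energy comes to a 19.7 kcal/mol barrier in free energy (harmonic, 1 atm) above the reactant at its lowest located minimum at ωB97M-V/def2-TZVP//B3LYP-D3(BJ)/def2-SVP in the gas phase. Handling the low modes after Grimme gives a 19.4 kcal/mol barrier in free energy (low modes after Grimme, 1 atm) above the reactant at its lowest located minimum at ωB97M-V/def2-TZVP//B3LYP-D3(BJ)/def2-SVP in the gas phase.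

The standard state of a free energy is the reference amount of substance it is quoted for: a fixed pressure for a gas, a fixed concentration for a dissolved species. On the concentration footing, the Grimme treatment gives a 19.4 kcal/mol barrier in free energy (low modes after Grimme, 1 M) above the reactant at its lowest located minimum at ωB97M-V/def2-TZVP//B3LYP-D3(BJ)/def2-SVP in the gas phase. The harmonic treatment on that footing gives a 19.7 kcal/mol barrier in free energy (harmonic, 1 M) above the reactant at its lowest located minimum at ωB97M-V/def2-TZVP//B3LYP-D3(BJ)/def2-SVP in the gas phase.

The other choice is where the count begins. The reactant end of the path is a starting point of its own, and from there the silyl group faces a 19.0 kcal/mol barrier in electronic energy above the minimum at the reactant end of the path at ωB97M-V/def2-TZVP//B3LYP-D3(BJ)/def2-SVP in the gas phase.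

That leaves the question of where the step leads. The step shows a 13.8 kcal/mol reaction energy in electronic energy between the minima at the two ends of the path at ωB97M-V/def2-TZVP//B3LYP-D3(BJ)/def2-SVP in the gas phase. It also shows a 14.3 kcal/mol reaction energy in electronic energy between the minima at the two ends of the path at B3LYP-D3(BJ)/def2-SVP in the gas phase. The two sides show an 11.0 kcal/mol reaction energy in electronic energy between the separate, relaxed molecules of the two sides at ωB97M-V/def2-TZVP//B3LYP-D3(BJ)/def2-SVP in the gas phase. The blind forecast of 4.0 kcal/mol for the reaction energy in electronic energy between the separate, relaxed molecules of the two sides at ωB97M-V/def2-TZVP//B3LYP-D3(BJ)/def2-SVP in the gas phase was 7.0 kcal/mol too low.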